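Exam question: how high is the barrier of the step `C[C:2]#[N+:4][CH2-:3].C[C:5]#[C:1]C1CCCC1>>C[C:2]1=[N:4][CH2:3][C:5](C)=[C:1]1C1CCCC1`, and how does that number depend on where the count starts and on the level of theory?

Begin with the structures as drawn. In the first molecule, C2 carries a methyl group, and N4 stands between C2 and the methylene end C3. In the second molecule, C1 carries the cyclopentyl ring and C5 carries a methyl group. The new bonds are C2-C1 and C3-C5, and both form in this step. C1-C5 and C2-N4 are each drawn as a triple bond on the left and as a double bond on the right. The product holds a five-membered ring with one nitrogen atom in it.

The step drawn here, read from left to right, is a 1,3-dipolar cycloaddition of a nitrile ylide to an alkyne.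

From the structures alone, one would expect a low barrier. The forecaster reasoned that this dipole is among the most reactive kinds, so it expected a low climb even with an alkyne that carries only alkyl groups. The methyl and cyclopentyl groups should add some cost at the two forming bonds. The alkyne would also have to bend at both carbons, and that bending should cost a little more than for an alkene. Both effects should push the barrier above that of the parent systems. For the reaction energy, the forecaster argued that two pi bonds would give way to two strong carbon-carbon sigma bonds. It reasoned that the charge separation of the ylide would vanish as well. A very negative reaction energy should come of this.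

Now the numbers. For all that comes next, unless something else is named, an energy here is an electronic energy at ωB97M-V/def2-TZVP on geometries from B3LYP-D3(BJ)/def2-SVP in the gas phase, and a barrier is counted from the separated molecules. On this count the calculation gives a 10.6 kcal/mol barrier in electronic energy above the separated molecules at ωB97M-V/def2-TZVP//B3LYP-D3(BJ)/def2-SVP in the gas phase. The blind forecast of 9.0 kcal/mol for the barrier in electronic energy above the separated molecules at ωB97M-V/def2-TZVP//B3LYP-D3(BJ)/def2-SVP in the gas phase was 1.6 kcal/mol too low, which counts as a hit.

The saddle point stays the same from here on, and the count is what changes. The path also has a minimum at its reactant end, where the two partners sit in a complex. Starting from that minimum, the same saddle point carries a 14.2 kcal/mol barrier in electronic energy above the complex of the two partners at ωB97M-V/def2-TZVP//B3LYP-D3(BJ)/def2-SVP in the gas phase. Counted from the complex of the two partners the barrier in electronic energy at B3LYP-D3(BJ)/def2-SVP in the gas phase is 4.9 kcal/mol higher than counted from the separated molecules. The depth of the complex is no sharp number here: in a double-zeta basis close partners borrow each other's basis functions, and that lowers both the complex and the transition state by a few kcal/mol against the separated molecules.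

Next, keep the geometries and change the method. With the saddle point and the minima on both sides kept as optimised at B3LYP-D3(BJ)/def2-SVP, the barrier in electronic energy above the separated molecules in the gas phase comes to 8.0 kcal/mol at B3LYP-D3(BJ)/def2-SVP, 14.3 kcal/mol at B3LYP/6-31G(d), 7.3 kcal/mol at PBE0-D3(BJ)/def2-SVP, 10.1 kcal/mol at ωB97X-D/def2-SVP and 10.6 kcal/mol at ωB97M-V/def2-TZVP. Taken one at a time, set against B3LYP-D3(BJ)/def2-SVP, B3LYP/6-31G(d)//B3LYP-D3(BJ)/def2-SVP raises the barrier, counted from the separated molecules, by 6.3 kcal/mol, both in electronic energy in the gas phase. In the same way, set against B3LYP-D3(BJ)/def2-SVP, PBE0-D3(BJ)/def2-SVP//B3LYP-D3(BJ)/def2-SVP moves the barrier, counted from the separated molecules, by 0.7 kcal/mol, which counts as about the same, both in electronic energy in the gas phase. The third comparison runs likewise: set against B3LYP-D3(BJ)/def2-SVP, ωB97X-D/def2-SVP//B3LYP-D3(BJ)/def2-SVP raises the barrier, counted from the separated molecules, by 2.1 kcal/mol, both in electronic energy in the gas phase.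

Where does the step lead? The path ends with a reaction energy in electronic energy between the minima at the two ends of the path at ωB97M-V/def2-TZVP//B3LYP-D3(BJ)/def2-SVP in the gas phase that comes to -89.5 kcal/mol. The geometry's own method has a reaction energy in electronic energy between the minima at the two ends of the path at B3LYP-D3(BJ)/def2-SVP in the gas phase that comes to -84.1 kcal/mol. The two sides, taken apart, show a reaction energy in electronic energy between the separate, relaxed molecules of the two sides at ωB97M-V/def2-TZVP//B3LYP-D3(BJ)/def2-SVP in the gas phase that comes to -93.7 kcal/mol. The blind forecast of -70.0 kcal/mol for the reaction energy in electronic energy between the separate, relaxed molecules of the two sides at ωB97M-V/def2-TZVP//B3LYP-D3(BJ)/def2-SVP in the gas phase was 23.7 kcal/mol too high.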